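`C/[N:8]=[N+:6](\C)[N-:1]C(=O)C(F)(F)F.C/[CH:7]=[CH:3]\C`

Both dipoles are drawn as a chain of three nitrogens: N8 carries a methyl group and a double bond to N6, N6 carries a methyl group and the formal positive charge, and N1 carries the formal negative charge together with an acyl group. In `C/[N:8]=[N+:6](\C)[N-:1]C(=O)C(F)(F)F` that acyl group is trifluoroacetyl; in `C/[N:8]=[N+:6](\C)[N-:1]C(=O)OC` it is methoxycarbonyl. The partner is the same in both cases, the cis alkene `C/[CH:7]=[CH:3]\C`, with one methyl group on C3 and one on C7. N8-C7 forms and N1-C3 forms; N8-N6 drops to a single bond and C7-C3 drops to a single bond. A five-membered ring closes. The one varied group sits directly on a reacting atom, N1, which gains a new bond to C3.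

From these structures the forecaster reasoned that the filled orbital of the alkene would feed the empty orbital of the dipole, and that a dipole poorer in electrons would therefore react more readily. It expected the trifluoroacetyl group to pull far harder on N1 than the methoxycarbonyl group. The ester oxygen of the latter was thought to give back into its carbonyl and soften that pull. The forecaster argued that the trifluoromethyl group would pull the same way as the carbonyl and leave the dipole with a lower empty orbital. The forecaster concluded that the trifluoroacetyl member should have the lower barrier, and it guessed a figure for the gap.

What follows is electronic energy at ωB97M-V/def2-TZVP on geometries from B3LYP-D3(BJ)/def2-SVP in the gas phase wherever nothing else is named, with each barrier counted from the separated molecules. On the direction of the effect, the blind forecast that the trifluoroacetyl member would have the lower barrier does not hold: the barrier in electronic energy above the separated molecules at ωB97M-V/def2-TZVP//B3LYP-D3(BJ)/def2-SVP in the gas phase for the methoxycarbonyl member, 11.1 kcal/mol, is lower than that for the trifluoroacetyl member, 12.5 kcal/mol. The blind forecast of 2.0 kcal/mol for the gap by which the trifluoroacetyl member would lie below the other, both barriers taken in electronic energy above the separated molecules at ωB97M-V/def2-TZVP//B3LYP-D3(BJ)/def2-SVP in the gas phase, came out 3.4 kcal/mol too large. In the calculation, the barrier in electronic energy above the separated molecules at ωB97M-V/def2-TZVP//B3LYP-D3(BJ)/def2-SVP in the gas phase of the trifluoroacetyl member lies 1.4 kcal/mol above that of the methoxycarbonyl member.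

The transition states can now be taken bond by bond, beginning where the varied group sits. The bond orders are of Wiberg's kind, in the IAO basis, at B3LYP-D3(BJ)/def2-SVP. The bond to ask about next is N1-C3, the one that N1 itself makes to the alkene. In the optimised structures, N1-C3 at the transition state of the trifluoroacetyl member, 2.20 Å, is longer than that bond at the transition state of the methoxycarbonyl member, 2.16 Å. Turning from distance to bond order, the share of its change in bond order that N1-C3 has made at the transition state of the methoxycarbonyl member, 35%, and that at the transition state of the trifluoroacetyl member, 34%, are about the same.

At the other end of the dipole, N8 meets C7. For this other forming bond, N8-C7 at the transition state of the trifluoroacetyl member, 2.04 Å, is shorter than that bond at the transition state of the methoxycarbonyl member, 2.13 Å. In bond order, N8-C7 has made 44% of its change in bond order at the transition state of the trifluoroacetyl member, and N8-C7 has made 39% of its change in bond order at the transition state of the methoxycarbonyl member. Within each member the two new bonds can then be set side by side. N8-C7 at the transition state of the trifluoroacetyl member, 2.04 Å, is shorter than N1-C3, 2.20 Å. N8-C7 at the transition state of the methoxycarbonyl member, 2.13 Å, and N1-C3, 2.16 Å, are about the same, and at the transition state of the methoxycarbonyl member, N8-C7 and N1-C3 are about equally far along. Placed along the path from reactants to ring, the transition state is early in both members.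

Both steps end in a five-membered ring, and there the reaction energy in electronic energy between the separate, relaxed molecules of the two sides at ωB97M-V/def2-TZVP//B3LYP-D3(BJ)/def2-SVP in the gas phase for the methoxycarbonyl member, -44.1 kcal/mol, and that for the trifluoroacetyl member, -43.9 kcal/mol, are about the same. A further pair of barriers can be set beside the first: the barrier in electronic energy above the separated molecules at B3LYP-D3(BJ)/def2-SVP in the gas phase for the methoxycarbonyl member, 4.1 kcal/mol, and that for the trifluoroacetyl member, 4.4 kcal/mol, are about the same.

Does the N8-C7 distance at the transition state go along with the barrier in this pair?

In this pair the lower barrier in electronic energy above the separated molecules at ωB97M-V/def2-TZVP//B3LYP-D3(BJ)/def2-SVP in the gas phase goes with the longer N8-C7 distance at the transition state.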